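How high is the barrier for opening this ring, and what margin do I keep on a further reaction of the same class?

Start with the groups on the reacting atoms in `CO[C:7]1=[N:8][C@H:3](c2ccc(C)cc2)[CH2:5]1>>CO[C:7](/[N:8]=[CH:3]\c1ccc(C)cc1)=[CH2:5]`: C7 carries a methoxy group through its oxygen, C3 carries one hydrogen and a phenyl ring with a methyl group para to the point of attachment, C5 is a methylene carrying two hydrogens, and N8 carries no group of its own. As drawn, from left to right, this step is a four-electron ring opening of a 1-azetine.

The reactant `CO[C:7]1=[N:8][C@H:3](c2ccc(C)cc2)[CH2:5]1` is a four-membered ring of three carbons and one nitrogen, with one double bond in it. Going round that ring, C7 is doubly bonded to N8, N8 is singly bonded to C3, C3 is singly bonded to C5, and C5 is singly bonded to C7. C3 is the one stereocentre of the molecule, as the drawing marks it. The methoxy group and the aryl ring stand outside the ring.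

Now the changes. The bond C5-C3 breaks, and the ring is lost with it. C5-C7 rises to a double bond. N8-C3 rises to a double bond. C7-N8 drops to a single bond. No hydrogen moves and no atom leaves, so reactant and product are isomers.

What is new in the product `[CH2:5]=[C:7](/[N:8]=[CH:3]\c1ccc(C)cc1)OC` is an open chain with two double bonds, C5-C7 and N8-C3, joined through the single bond C7-N8. The methoxy group now stands on a carbon of a carbon-carbon double bond, and the aryl ring stands on the carbon of the new carbon-nitrogen double bond, where the drawing marks no stereocentre.

Both barriers count from the reactant at its lowest located minimum, at B3LYP-D3(BJ)/def2-SVP, with geometries and harmonic frequencies of that level, as an ideal gas at 298.15 K and 1 atm; in this class one molecule passes through the saddle point. Added here are the changes in zero-point energy and thermal enthalpy and the entropy term, which is minus the temperature times the change in entropy. A correction of -1.8 kcal/mol leads from 36.3 kcal/mol in electronic energy to 34.5 kcal/mol in free energy. In the 329 reactions counted for this class the median correction is -1.6 kcal/mol, four in five from -2.4 kcal/mol to -1.1 kcal/mol; here it lies inside that range. Among these reactions a correction of -1.6 kcal/mol brought the electronic barrier to the one in free energy, within a margin of 0.8 kcal/mol, in at least four cases in five. What the median correction gives here, 34.7 kcal/mol, misses the computed 34.5 kcal/mol by 0.2 kcal/mol: inside the margin.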